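`CO[C:1]1=[CH:5][C:9](=O)[C@@H:4]1CC#N>>CO/[C:1]([CH:5]=[C:9]=O)=[CH:4]/CC#N`

`CO[C:1]1=[CH:5][C:9](=O)[C@@H:4]1OC(C)=O>>CO/[C:1]([CH:5]=[C:9]=O)=[CH:4]/OC(C)=O`

Read from left to right, both reactions drawn here are of one class: each is an electrocyclic ring opening of a cyclobutenone to a vinylketene.

One group is changed between the two structures: the cyanomethyl member carries a cyanomethyl group on C4, the acetoxy member an acetoxy group on that same carbon. The cyanomethyl group is joined to C4 through its methylene carbon, which bears the cyano group; the acetoxy group is joined to C4 through an oxygen, which bears an acetyl group. Everything else is common to both molecules. Each reactant is a four-membered carbon ring holding a ketone and a ring double bond, with a methoxy group on that double bond. Going round the ring, the atoms are C1, C5, C9 and C4: C1 carries the methoxy group and is double-bonded to C5, C5 carries one hydrogen, C9 is the carbonyl carbon, and C4 carries one hydrogen beside the changed group. In both reactions C9-C4 breaks and the ring opens there. C9-C5 rises to a double bond, C1-C4 rises to a double bond, and C5-C1 drops to a single bond. The changed group sits directly on C4, one end of the breaking bond. Each product is an open-chain isomer of its reactant: C9 is the ketene carbon, still double-bonded to its oxygen, and C4 is the alkene carbon bearing the changed group.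

All barriers here are electronic energies from one level, B3LYP-D3(BJ)/def2-SVP; both members' barriers are counted from the reactant at its lowest located minimum; both media use one set of geometries, optimised in the gas phase; a gap is called only where it is larger than 1.0 kcal/mol.

The cyanomethyl member comes to a barrier of 27.2 kcal/mol in the gas phase, the acetoxy member to one of 31.1 kcal/mol, a gap of 3.9 kcal/mol with the cyanomethyl member as the lower.

In a conductor-like polarizable continuum model of acetonitrile the barrier is 29.8 kcal/mol for the cyanomethyl member and 32.0 kcal/mol for the acetoxy member: the two lie 2.2 kcal/mol apart, and the cyanomethyl member has the lower barrier.

Set against the gas phase, the conductor-like model of acetonitrile moves the cyanomethyl member's barrier by +2.6 kcal/mol and the acetoxy member's by +0.9 kcal/mol; with its sign, as the acetoxy member's barrier less the cyanomethyl member's, the gap reads +3.9 kcal/mol and then +2.2 kcal/mol: a move of 1.7 kcal/mol.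

Across 350 counted pairs of 307 reactions in this class, barriers move by 1.4 kcal/mol in the median, gaps by 0.4 kcal/mol, each taken without its sign; in eight of ten pairs the gap moves by 0.7 kcal/mol at most; counted over the 237 pairs whose gap is called in the gas phase: the same order in the conductor-like model of acetonitrile in 213, the other order in none, too close to call in 24; this pair is among those counted.

With a further pair of the class in view, the gap in the conductor-like model of acetonitrile is usually found within 0.7 kcal/mol of the gap in the gas phase; the barriers themselves move at least twice as far: 1.4 kcal/mol in the median against 0.4 kcal/mol; how true the continuum model is lies outside these numbers.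

Worked on this pair: a move of 1.7 kcal/mol, beyond the allowance of 0.7 kcal/mol; the order of the two holds, with the cyanomethyl member the lower in the gas phase as in the conductor-like model of acetonitrile.

How often such an estimate holds was counted on some computed cases of the class; for further cases it may hold less often.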